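In `C/[N:4]=[C:1](\C)[O:5][c:7]1cccc(-c2ccco2)c1>>C[N:4]([C:1](C)=[O:5])[c:7]1cccc(-c2ccco2)c1` one bond has to be made, C7-N4, and one has to be broken, C7-O5. The step drawn here, read from left to right, is a Chapman rearrangement.

The reactant `C/[N:4]=[C:1](\C)[O:5][c:7]1cccc(-c2ccco2)c1` is an aryl imidate. Its carbon C1 carries a methyl group, a double bond to N4 and a single bond to O5. N4 bears a methyl group besides that double bond, and it has no bond to the benzene ring. O5 links C1 to C7, a carbon of that six-membered ring, and C7 carries no hydrogen. N4 and C7 stand three bonds apart along the chain through C1 and O5. Both ring positions next to C7 bear hydrogen. The benzene ring has one further substituent, a furan ring of five atoms with one oxygen, joined through the carbon next to that oxygen. This furan group stands meta to C7, and none of its bonds is among those that change. The same is true of the two methyl groups, which stay on C1 and N4.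

The product `C[C:1](=[O:5])[N:4](C)[c:7]1cccc(-c2ccco2)c1` is a tertiary amide. C7-N4 is its new bond, and the aryl group now stands on nitrogen. O5-C1 rises to a double bond, which gives a carbonyl group with O5 as a terminal oxygen. C1-N4 drops to a single bond, and N4 now bears three single bonds, to its methyl group, to C1 and to C7.

The geometries come from B3LYP-D3(BJ)/def2-SVP; the barriers, electronic energies in the gas phase, count from the reactant at its lowest located minimum. The barrier of this step: 40.5 kcal/mol at B3LYP-D3(BJ)/def2-SVP; 39.6 kcal/mol at ωB97M-V/def2-TZVP; the move, -0.9 kcal/mol. Among the 102 steps of its class computed alike the median move is +0.3 kcal/mol; between -0.8 kcal/mol and +1.2 kcal/mol lie eight of ten: this step lies under the lower end of that span. A small median move, +0.3 kcal/mol: on a next step of this class computed alike allow for 1.1 kcal/mol around the barrier at B3LYP-D3(BJ)/def2-SVP with the median added: so near the sum came to the barrier at ωB97M-V/def2-TZVP in eight of ten or more of these steps. This step's own sum, 40.8 kcal/mol, misses its barrier at ωB97M-V/def2-TZVP by 1.2 kcal/mol: more than the allowance.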